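`Fc1ccc([C@H:2]([CH:3]=[CH2:5])[O:9][C:7](C(F)(F)F)=[NH:6])cc1`

The ring of atoms in which the bonds change has six members at the transition state, in a chair, and it runs N6, C7, O9, C2, C3, C5 and back to N6 in this rearrangement: `Fc1ccc([C@H:2]([CH:3]=[CH2:5])[O:9][C:7](C(F)(F)F)=[NH:6])cc1>>Fc1ccc(/[CH:2]=[CH:3]/[CH2:5][NH:6][C:7](C(F)(F)F)=[O:9])cc1`. I read the left side as an allylic imidate. C2 carries a hydrogen, the fluorophenyl group, the vinyl group built from C3 and C5, and the oxygen O9. O9 links C2 to C7, and C7 holds the trifluoromethyl group and a double bond to N6, which carries one hydrogen. No second reagent appears in the equation: one molecule goes in and one comes out, with the same atoms.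

Now walk around the chain. N6 has to reach the terminal carbon of the vinyl group, so N6-C5 forms. O9 has to let go of C2, so O9-C2 breaks. C2 now needs a new partner, so C2-C3 rises to a double bond and C3-C5 drops to a single bond. At the other end of the chain, C7-O9 rises to a double bond and N6-C7 drops to a single bond.

The right side is the result: a trifluoroacetamide whose nitrogen is bonded to the methylene carbon C5, and a trans double bond between C2 and C3 that stands on the fluorophenyl group. C2 is a stereocentre on the left and an alkene carbon on the right, so the drawn product has no stereocentre. The oxygen once bonded to C2 ends as the carbonyl oxygen, and the imine nitrogen ends as the amide nitrogen. How high is the barrier for this reshuffle of six atoms?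

Energies are electronic, at B3LYP-D3(BJ)/def2-SVP; the barrier is counted from the minimum at the reactant end of the path; each number in a solvent rests on single points at the gas-phase geometries and is set against the gas phase; 0.5 kcal/mol or less counts as about the same. The calculation gives this rearrangement a barrier of 26.6 kcal/mol in the gas phase. With the conductor-like model, acetonitrile lowers the barrier by 4.7 kcal/mol; toluene lowers it by 2.5 kcal/mol. With SMD, acetonitrile lowers the barrier by 4.9 kcal/mol; toluene lowers it by 2.4 kcal/mol. For each solvent the two continuum models, the conductor-like one and SMD, give barriers within 0.5 kcal/mol of each other. By charge is meant the IAO charge. As drawn, the labelled atoms are the nitrogen N6, the carbon C7 that bears the trifluoromethyl group, the oxygen O9, the carbon C2 that bears the fluorophenyl group and the vinyl carbons C3 and C5; at them N6-C5 forms, O9-C2 breaks, C7-O9 and C2-C3 rise to double bonds, and N6-C7 and C3-C5 drop to single bonds. At the transition state the labelled atoms bear about as much charge, signs aside, as at the reactant end of the path. In every 100 steps computed alike whose labelled atoms bear about as much charge, signs aside, at the transition state, acetonitrile in the conductor-like model lowers the barrier in 51, raises it in 16 and leaves it about the same in 33: this step belongs to the 51 with the lower barrier; in SMD acetonitrile lowers this step's barrier.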